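What could the forecaster see, and what was hidden from it? It saw the two reactants, `C[CH:4](C)[CH:2]=O` and `N[CH:9]=[O:1]`, the product `C[CH:4](C)[CH:9](N)[O:1][CH:2]=O`, and the list of bonds that change. It saw no length, no bond order and no energy. The drawn structures say this much to anyone: C4-C9 forms, C2-O1 forms, C4-C2 breaks, and C9-O1 drops to a single bond. The four reacting atoms C4, C2, O1 and C9 make a ring of four atoms at the transition state.

How high a barrier would one guess from that alone? The forecaster reasoned that breaking an unactivated carbon-carbon single bond inside so small a ring would be costly. It thought that the migrating carbon would have to bridge two centres with poor orbital overlap. The forecaster judged the amide carbonyl a weak electrophile, since the nitrogen lone pair was thought to donate into it. It expected some relief from the formyl carbon, which should accept the oxygen readily. The forecaster also thought that the secondary carbon could carry some radical or ionic character. On balance it expected the cost to outweigh the relief.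

What of the geometry? The forecaster reasoned that the oxygen attack on the formyl carbon would be like a nucleophilic addition to a carbonyl. It expected the new carbon-oxygen contact to be close to a bond. The carbon transfer was expected to be the less developed part, so the new carbon-carbon contact should be long. The forecaster pictured one bond well developed and the other only partly so, and it expected the two sides to be close in energy. From these two points it concluded that the transition state would be central.

The energies are electronic energies at B3LYP-D3/TZVP in the gas phase, each side as the set optimised it, each molecule on its own: the energies and the saddle point come from the RGD1 data set, which assigned the saddle point to this reaction with a trained classifier and reports no path followed from it at a DFT level. Ours are the bond orders (Wiberg, IAO basis) and the IAO charges, at B3LYP-D3(BJ)/def2-SVP on the set's geometries.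

The geometry has to be known before anything else. For the new carbon-carbon contact the optimised saddle point has a C4-C9 distance of 2.30 Å at the transition state. The forecast of 2.20 Å for C4-C9 came out 0.10 Å too short, which counts as a hit. And the oxygen? The same structure shows a C2-O1 distance of 1.57 Å. On that length: the forecast of 1.62 Å for C2-O1 came out 0.05 Å too long, which counts as a hit. The breaking bond completes the ring, with a C4-C2 distance of 2.16 Å.

Lengths alone do not say how far a bond has changed, and for that the bond orders are needed. In shares of the change, C4-C9 has made 30% of its change in bond order, and C2-O1 has made 58% of its change in bond order. For the breaking bond, C4-C2 has made 62% of its change in bond order. Set side by side, at the transition state, C4-C9 is less advanced than C2-O1, and at the transition state, C4-C2 and C2-O1 are about equally far along. What does the average come to? The three forming and breaking bonds have made 50% of their change in bond order on average at the transition state. Where the saddle point stands between the two sides is the next question: the blind forecast that the transition state would be central holds: this is a central transition state.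

Now the energies, and with them both sides. Between reactants and product the calculation finds a reaction energy of -6.0 kcal/mol. At this level the product lies further below the separate reactants than the forecast of two sides close in energy suggested. The back reaction has a reverse barrier above the product that comes to 73.2 kcal/mol. How high is the forward climb? It comes out as a barrier of 67.2 kcal/mol above the separate reactants. The blind forecast of 88.0 kcal/mol for the barrier came out 20.8 kcal/mol too high.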